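`N[C:1](CO[CH2:8]O)=[O:7]`

Bonds to account for are C8-C1, O7-H8, C8-H8 and C1-O7, in the reaction `N[C:1](CO[CH2:8]O)=[O:7]>>N[C:1]1([OH:7])CO[CH:8]1O`. A class here gathers steps in which the same bonds change; in this step a carbon-carbon bond forms, a hydrogen-oxygen bond forms, a carbon-hydrogen bond breaks and a carbon-oxygen double bond becomes a single bond; its fellow members are steps that start from one molecule, from two public data sets, recomputed here. The sorting looks at the changing bonds and at which of them share an atom, at nothing beyond in the molecule; the members hold up to 10 non-hydrogen atoms. The reactant is one open chain, with an amide at one end and a hemiacetal carbon at the other, and no atom of it carries a formal charge. C1 is the carbonyl carbon of the amide: it holds O7 by a double bond and also carries the amino nitrogen and a methylene carbon. That methylene carbon is bonded to the ether oxygen, and the ether oxygen to C8. C8 carries a hydroxyl group, H8 and one further hydrogen. Counting along the chain, C8 stands three bonds away from C1, with the methylene carbon and the ether oxygen between them. In this step C8-H8 breaks and C8-C1 forms, joining the two ends of the chain. O7-H8 forms on the carbonyl oxygen, and C1-O7 drops to a single bond. At the saddle point the reacting atoms C8, C1, O7 and H8 make a ring of four atoms. The product is new in its own ring of four atoms, made up of C1, the methylene carbon, the ether oxygen and C8. In it C1 bears the new hydroxyl group and the amino nitrogen, and C8 bears its hydroxyl group and one hydrogen. B3LYP-D3(BJ)/def2-SVP, gas phase, for energies, geometries and harmonic frequencies alike; in this class one molecule passes through the saddle point, and both barriers count from the minimum at the reactant end of the path. At absolute zero the vibrations still hold energy, the zero-point energy; its change up to the saddle point corrects the electronic barrier. -2.9 kcal/mol: that is the correction of this step, whose barrier is 81.0 kcal/mol in electronic energy and 78.1 kcal/mol with zero-point energy. Among 96 steps of this class the correction runs from -4.5 kcal/mol to -2.6 kcal/mol in four cases of five, with -3.5 kcal/mol as its median; the step told here lies inside that range. An estimate for a further step of the class: its electronic barrier with 3.5 kcal/mol taken off, give or take 1.0 kcal/mol; at least four counted steps in five bear that out. 81.0 kcal/mol less 3.5 kcal/mol leaves 77.5 kcal/mol; computed: 78.1 kcal/mol; the gap, 0.6 kcal/mol, lies inside the margin.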